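Look at the board with me: `COC(=O)[C:8]#[N+:9][S-:5].CS[CH:7]=[CH2:2]>>COC(=O)[C:8]1=[N:9][S:5][CH2:2][C@@H:7]1SC`. Which bonds have to be made, and which have to go? Two bonds form, C8-C7 and S5-C2. Nothing breaks outright. Where do the electrons for the new bonds come from? Two multiple bonds each give up one pair: C8-N9, drawn triple on the left, stands double in the product, and C7-C2 drops to a single bond.

Now read the partners. On the left you have a chain of three atoms, C8, N9 and S5, with a positive formal charge on N9 and a negative one on S5. C8 carries the methyl ester group, and S5 is the bare end of the chain. The second partner is a vinyl sulfide: C7 bears the methylthio group, and C2 is the methylene end.

Which end meets which? You read that off the product. S5 is bonded to C2, and C8 is bonded to C7. So the two substituents stand on neighbouring ring atoms, the ester group on C8 and the methylthio group on C7.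

What does the ring look like? Follow it round: C8, N9, S5, C2, C7 and back to C8, five atoms. It holds one double bond, C8-N9. The nitrogen-sulfur link stays a single bond.

And the formal charges? The product has none. S5 now has two neighbours, N9 and C2, and N9 has a double bond to C8 and a single bond to S5. C7 is a stereocentre in the product, drawn as one configuration, with a hydrogen, the methylthio group, C2 and C8 around it. The ester and methylthio groups keep their own bonds as drawn.

The arrow takes the two molecules to this ring in one step, and both new bonds belong to that step. How high is it?

No structure was relaxed in a solvent: each number there rests on single points at the gas-phase geometries and is set against the gas phase; energies are electronic, at B3LYP-D3(BJ)/def2-SVP, the barrier counted from the complex of the two partners; 0.5 kcal/mol or less counts as about the same. For this step the calculation finds a barrier of 11.8 kcal/mol in the gas phase. In acetonitrile the conductor-like model raises the barrier by 0.2 kcal/mol and SMD raises it by 0.5 kcal/mol: both count as about the same as in the gas phase. In toluene the conductor-like model raises the barrier by 0.1 kcal/mol and SMD raises it by 0.6 kcal/mol: the first counts as about the same as in the gas phase. Between the two solvents in the conductor-like model the barrier differs by 0.1 kcal/mol, which counts as about the same. The charges are IAO charges. The labelled atoms are C8, N9 and S5 in the three-atom chain and C7 and C2 in the vinyl group: C8-C7 and S5-C2 form, C7-C2 drops to a single bond, and C8-N9 goes from triple to double as drawn. Signs aside, the labelled atoms bear about as much charge at the transition state as at the reactant end of the path. In every 100 steps computed alike whose labelled atoms bear about as much charge, signs aside, at the transition state, acetonitrile in the conductor-like model lowers the barrier in 47, raises it in 18 and leaves it about the same in 35: this step belongs to the 35 with about the same barrier; in SMD acetonitrile leaves this step's barrier about the same.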